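The question is how high the barrier lies for the loss of the saturated two-carbon bridge from this trifluoroacetyl compound, how long the two breaking bonds are at the transition state, and where on the path that transition state stands.

The forecaster could see the structures, the bonds that change, the level and the medium, and it could see no number of the calculation. The reaction as drawn is `O=C(C(F)(F)F)[C:8]1=[CH:11][C@H:5]2[CH:1]=[CH:6][C@@H:7]1[CH2:2][CH2:4]2>>O=C(C(F)(F)F)[c:8]1[cH:11][cH:5][cH:1][cH:6][cH:7]1.[CH2:2]=[CH2:4]`. As drawn, from left to right, this step is a retro-Diels-Alder loss of an alkene from a bicyclooctadiene to an arene.

The drawing can be read atom by atom. C5 and C7 are the bridgehead carbons. C5 is bonded to C1, C11 and C4, and C7 is bonded to C6, C8 and C2. Three bridges join them: one through C1 and C6, one through C11 and C8, and the saturated one through C4 and C2. The trifluoroacetyl group stands on C8, next to C7. The bonds C5-C4 and C7-C2 break. C2-C4 rises to a double bond. The bridge leaves as `C=C`, and the six-membered ring of `O=C(c1ccccc1)C(F)(F)F` remains, carrying the trifluoroacetyl group.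

The forecaster reasoned that two strong carbon-carbon single bonds must be stretched past bonding distance before the new ring could pay anything back. It judged that this cost would make up the barrier. The forecaster thought that the trifluoroacetyl group on C8 would do little to that barrier. Both breaking bonds were expected to stretch to a similar length, since they looked nearly equivalent to the forecaster. It expected C7-C2 to be marginally the longer, on the mistaken premise that the acyl-bearing side should delocalize developing electron density better; it is density at C5, not at C7, that can spread into the acyl group. The forecaster expected a central transition state, since a strongly exergonic step should still have to stretch both bonds well past their starting length.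

The height comes first. Barriers are counted from the reactant at its lowest located minimum; unless something else is named they are given in free energy (harmonic, 1 M), in the gas phase, at ωB97M-V/def2-TZVP//B3LYP-D3(BJ)/def2-SVP. With the saddle point and the minima on both sides kept as optimised at B3LYP-D3(BJ)/def2-SVP, the barrier in free energy (harmonic, 1 M) above the reactant at its lowest located minimum in the gas phase comes to 26.0 kcal/mol at B3LYP-D3(BJ)/def2-SVP, 25.7 kcal/mol at B3LYP-D3(BJ)/6-31G(d), 30.1 kcal/mol at PBE0-D3(BJ)/def2-TZVP, 32.9 kcal/mol at ωB97X-D/6-311+G(d,p) and 32.4 kcal/mol at ωB97M-V/def2-TZVP. The blind forecast of 36.0 kcal/mol for the barrier in free energy (harmonic, 1 M) above the reactant at its lowest located minimum at ωB97M-V/def2-TZVP//B3LYP-D3(BJ)/def2-SVP in the gas phase lies 3.6 kcal/mol over the calculated value. Across the whole step the calculation has a reaction energy of -10.4 kcal/mol in free energy (harmonic, 1 M) between the separate, relaxed molecules of the two sides at ωB97M-V/def2-TZVP//B3LYP-D3(BJ)/def2-SVP in the gas phase. Turning to the medium, going from the gas phase to the SMD (solvation model based on density) continuum model of acetonitrile at B3LYP-D3(BJ)/def2-SVP, in electronic energy, moves the barrier, counted from the reactant at its lowest located minimum, by 0.1 kcal/mol, which counts as about the same.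

Next comes the geometry of the saddle point, which carries a single imaginary frequency of 547i cm-1. The path has a single stage. The path opens with C5-C4 measuring 1.58 Å at the reactant end of the path and reaches C5-C4 measuring 2.16 Å at the transition state. The forecast of 2.24 Å for C5-C4 is 0.08 Å longer than the calculated value and counts as a hit. The other breaking bond enters with C7-C2 measuring 1.57 Å at the reactant end of the path and reaches C7-C2 measuring 2.06 Å at the transition state. The forecast of 2.28 Å for C7-C2 is 0.22 Å longer than the calculated value. Set side by side, C5-C4 at the transition state, 2.16 Å, is longer than C7-C2, 2.06 Å. The forecast that C7-C2 would be marginally the longer does not hold. In the motion across the saddle point, C5-C4 makes up 43% of the stretching of the two breaking bonds in the imaginary mode, and C7-C2 makes up 57% of the stretching of the two breaking bonds in the imaginary mode.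

The last part of the question concerns the electronic side of the bonds. By bond order is meant the Wiberg bond order in the IAO basis, by charge the IAO charge, at B3LYP-D3(BJ)/def2-SVP. The breaking bonds stand at C5-C4 with a bond order of 0.43 at the transition state and C7-C2 with a bond order of 0.49. The ring shows C5-C11 with a bond order of 1.24, C5-C1 with a bond order of 1.21 and C8-C7 with a bond order of 1.15. Its remaining bonds show C7-C6 with a bond order of 1.21, C11-C8 with a bond order of 1.53 and C6-C1 with a bond order of 1.66. The departing bridge has C2-C4 with a bond order of 1.43. Measured along the path, C5-C4 has covered 55% of the way to its product bond order, and C7-C2 has covered 48% of the way to its product bond order. The two breaking bonds have made 51% of their change in bond order on average. The saddle point has a synchronicity of 0.94 at the transition state. The blind forecast that the transition state would be central holds: the saddle point is central.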